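Bonds to be made and broken in `[CH:5]#[N+:3][NH-:8].c1ccc(/[CH:4]=[N:9]/c2ncco2)cc1>>c1ccc([C@@H:4]2[NH:8][N:3]=[CH:5][N:9]2c2ncco2)cc1`: which ones, between which labelled atoms? As drawn, from left to right, this step is a 1,3-dipolar cycloaddition of a nitrile imine to an imine. C5-N9 forms and N8-C4 forms, two new bonds, and as drawn no bond breaks outright. N9-C4 drops to a single bond. C5-N3 is a triple bond on the left and a double bond on the right.

The nitrile imine `[CH:5]#[N+:3][NH-:8]` is a chain of three heavy atoms: C5, N3, N8. C5 carries one hydrogen. N3 carries the formal positive charge and has nothing beyond its two chain neighbours. N8 carries the formal negative charge and one hydrogen. The two ends of the chain, C5 and N8, are the atoms that take on new partners.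

The imine `[CH:4](=[N:9]\c1ncco1)/c1ccccc1` has one hydrogen and a phenyl ring on C4. N9 carries an oxazole ring, joined through the ring carbon that lies between the ring nitrogen and the ring oxygen. Phenyl and oxazole stand trans across N9-C4 as drawn.

The product `[CH:5]1=[N:3][NH:8][C@@H:4](c2ccccc2)[N:9]1c1ncco1` has a five-membered ring, running C4, N8, N3, C5, N9 and back to C4, and it carries no formal charges. N9 is bound to three carbons: C4, C5 and the oxazole carbon. C4 is a stereocentre, bearing N8, N9, the phenyl ring and one hydrogen, and it is drawn with one defined configuration.

The geometries are those optimised in the gas phase, and a solvent model enters by single-point energies on them; barriers are told in electronic energy, at B3LYP-D3(BJ)/def2-SVP; each barrier stands above the separated molecules. This step's barrier is 7.1 kcal/mol in a conductor-like polarizable continuum model of acetonitrile and 6.3 kcal/mol in the SMD (solvation model based on density) continuum model of acetonitrile, and the shift is -0.8 kcal/mol. Among the steps counted for the class, 38 in all, a median shift of -0.9 kcal/mol is found, and a span of -1.5 kcal/mol to -0.3 kcal/mol for eight of ten; this step, itself counted, lies within that span. Where a further step of this class comes in, the estimate of the barrier in the SMD model of acetonitrile is the value in the conductor-like model of acetonitrile less 0.9 kcal/mol; that estimate has a margin of 0.6 kcal/mol, the span's greatest distance from the median; the margin takes up the spread of the shift: how near a continuum model comes to a real solvent is another matter; the margin of this class is larger than half of its median shift (0.6 kcal/mol against 0.9 kcal/mol): in eight of ten counted steps the barrier shifts the same way, by -1.5 kcal/mol at one end and -0.3 kcal/mol at the other. Carried out on this step, the rule gives 7.1 kcal/mol less 0.9 kcal/mol, that is 6.2 kcal/mol, and the calculation in the SMD model of acetonitrile has 6.3 kcal/mol; the gap, 0.1 kcal/mol, lies inside the margin; the barrier in the conductor-like model of acetonitrile, left as it is, lies 0.8 kcal/mol from the value computed in the SMD model of acetonitrile.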